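In `CO[CH2:6][C@H:4](C#N)[O:8][C:1](SC)=[S:5]>>CO/[CH:6]=[CH:4]/C#N.CS[C:1](=[O:8])[SH:5]`, the bond H6-S5 has to be made, and the bonds H6-C6 and C4-O8 have to be broken. The step drawn here, read from left to right, is a Chugaev elimination. The reactant `CO[CH2:6][C@H:4](C#N)[O:8][C:1](=[S:5])SC` is a dithiocarbonate ester. Its O8 joins C1 to the stereocentre C4, which also bears a cyano group and one hydrogen. C1 carries the thione sulfur S5 and a methylthio group. The carbon next to C4 is C6, with a methoxy group and two hydrogens, one of them H6. At the saddle point the reacting atoms H6, C6, C4, O8, C1 and S5 form a ring of six atoms. The products are the alkene `CO/[CH:6]=[CH:4]/C#N`, whose new C6-C4 double bond has the methoxy group on C6 and the cyano group on C4, and `CS[C:1](=[O:8])[SH:5]`, in which C1 now bears O8 as a carbonyl oxygen and S5 is a thiol sulfur carrying the former H6. Counted from the reactant at its lowest located minimum: electronic energies, gas phase, geometries from B3LYP-D3(BJ)/def2-SVP throughout. This step's barrier is 36.8 kcal/mol at B3LYP-D3(BJ)/def2-SVP and 35.1 kcal/mol at B3LYP-D3(BJ)/def2-TZVP: it moves by -1.7 kcal/mol. The moves of 224 steps computed alike in its class have the median -1.6 kcal/mol; between -2.6 kcal/mol and -0.9 kcal/mol fall eight of ten moves: this step lies inside that span. For a next step computed alike, put the B3LYP-D3(BJ)/def2-TZVP barrier at the B3LYP-D3(BJ)/def2-SVP barrier plus the class's median, allowance 1.0 kcal/mol: the sum lay that near in eight of ten or more of the steps counted. This step's own barriers, 36.8 kcal/mol at B3LYP-D3(BJ)/def2-SVP and 35.1 kcal/mol at B3LYP-D3(BJ)/def2-TZVP, differ by 1.7 kcal/mol; once the median is added the distance is 0.1 kcal/mol (the sum: 35.2 kcal/mol): within the allowance. This step belongs to the 224 steps counted. B3LYP-D3(BJ)/def2-TZVP puts this step's barrier too low: on the same geometries ωB97M-V/def2-TZVP gives 44.9 kcal/mol.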